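Notes to self on the hydrogen shift in `Nc1n[nH:6][cH:7][cH:9]1`. Bonds: C9-H9 breaks and C7-H9 forms. That is the whole list of bonds made and broken as drawn. H9 leaves C9 and lands on the neighbouring ring carbon C7, which already carries a hydrogen of its own and sits next to N6.

The full step is `Nc1n[nH:6][cH:7][cH:9]1>>NC1=[C+:9][CH2:7][NH:6][N-]1`. Read the product `NC1=[C+:9][CH2:7][NH:6][N-]1` as drawn: C7 now holds two hydrogens and has single bonds to both ring neighbours, C9 is left with a formal positive charge and no hydrogen, and the ring nitrogen next to the amino-bearing carbon carries a formal negative charge. The amino group stays where it was, and the five-membered ring stays closed.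

At the saddle point H9, C7 and C9 form a three-membered ring, with H9 bridging the two carbons. N6 is the labelled atom outside that ring.

The saddle point and the minima on both sides were optimised at B3LYP-D3(BJ)/def2-SVP in the gas phase. Every other level is a single point on those structures.

Questions to keep open while reading on. How high is the barrier for moving H9 across? How does that number come out at each of the other levels? What does the dispersion term do to it?

Convention before any energies: what follows is electronic energy at B3LYP-D3(BJ)/def2-SVP in the gas phase wherever nothing else is named, with each barrier counted from the minimum at the reactant end of the path.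

Barriers, one level after another: keeping the structures of the saddle point and of the minima on both sides as B3LYP-D3(BJ)/def2-SVP gave them, the barrier in electronic energy above the minimum at the reactant end of the path in the gas phase is 80.0 kcal/mol at B3LYP-D3(BJ)/def2-SVP, 80.0 kcal/mol at B3LYP/def2-SVP, 80.9 kcal/mol at M06-2X/def2-TZVP and 78.2 kcal/mol at ωB97M-V/def2-TZVP.

Reaction energies next, same order of levels. The geometry's own level gives a 77.0 kcal/mol reaction energy in electronic energy between the minima at the two ends of the path at B3LYP-D3(BJ)/def2-SVP in the gas phase. With the dispersion term left out, the calculation finds a 76.9 kcal/mol reaction energy in electronic energy between the minima at the two ends of the path at B3LYP/def2-SVP//B3LYP-D3(BJ)/def2-SVP in the gas phase. Next comes a 79.4 kcal/mol reaction energy in electronic energy between the minima at the two ends of the path at M06-2X/def2-TZVP//B3LYP-D3(BJ)/def2-SVP in the gas phase. The remaining level has a 76.6 kcal/mol reaction energy in electronic energy between the minima at the two ends of the path at ωB97M-V/def2-TZVP//B3LYP-D3(BJ)/def2-SVP in the gas phase.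

Now the shifts in the barrier against the geometry's own level. For the dispersion term: at B3LYP-D3(BJ)/def2-SVP, in electronic energy, the D3(BJ) dispersion term moves the barrier, counted from the minimum at the reactant end of the path, by 0.0 kcal/mol, which counts as about the same. For the next level, in electronic energy in the gas phase, the change from B3LYP-D3(BJ)/def2-SVP to M06-2X/def2-TZVP//B3LYP-D3(BJ)/def2-SVP moves the barrier, counted from the minimum at the reactant end of the path, by 0.9 kcal/mol, which counts as about the same. And for the remaining one, in electronic energy in the gas phase, the change from B3LYP-D3(BJ)/def2-SVP to ωB97M-V/def2-TZVP//B3LYP-D3(BJ)/def2-SVP lowers the barrier, counted from the minimum at the reactant end of the path, by 1.8 kcal/mol.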